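Which groups sit on the reacting atoms of `C/[CH:3]=[CH:8]\[CH2:6][O:2]/[CH:5]=[CH:7]/c1cccnc1>>C[C@H:3]([CH:8]=[CH2:6])[C@@H:7](c1cccnc1)[CH:5]=[O:2]`? C3 bears a methyl group, and C7 bears a pyridine ring, joined through a ring carbon that is separated from the ring nitrogen by one other carbon. C6 is a methylene carbon bound to O2.

The step drawn here, read from left to right, is a Claisen-type [3,3]-sigmatropic rearrangement of an allyl vinyl or allyl aryl ether, sulfide or amine.

What is the reactant? It is an open-chain ether with O2 between two unsaturated arms. One arm runs through C6 to the C3-C8 double bond, across which C6 and the methyl group stand cis. The other arm is the C5-C7 double bond, across which O2 and the pyridine ring stand trans.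

What is the product? It is an aldehyde, with O2 on C5. C7 carries that aldehyde group, the pyridine ring and one hydrogen. C3 carries the methyl group, a vinyl group made of C8 and C6, and one hydrogen. C3 and C7 are adjacent stereocentres, each with its configuration drawn.

Which bonds change? C7-C3 forms and O2-C6 breaks. C5-O2 and C6-C8 each rise to a double bond. C7-C5 and C8-C3 each drop to a single bond.

One level serves throughout, B3LYP-D3(BJ)/def2-SVP, and the energies are electronic; as its zero a barrier has the reactant at its lowest located minimum; the geometries are those optimised in the gas phase, and a solvent model enters by single-point energies on them.

This step's barrier is 25.1 kcal/mol in the gas phase and 24.0 kcal/mol in a conductor-like polarizable continuum model of acetonitrile, a shift of -1.1 kcal/mol with the change of medium.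

Among the steps counted for the class, 2,229 in all, the barrier shifts by a median of -1.2 kcal/mol, in eight of ten steps by -2.1 kcal/mol to -0.2 kcal/mol; this step is one of the counted; it lies within that span.

When a further step of the class is taken up, the barrier in the conductor-like model of acetonitrile is estimated as the one in the gas phase less 1.2 kcal/mol; that estimate has a margin of 1.0 kcal/mol (so far does the span reach from its median); such a margin leaves the continuum model's own error aside; at 1.0 kcal/mol the margin is over half of the median's 1.2 kcal/mol: the rule says which way the barrier shifts rather than how far.

This step's barrier by the rule is 25.1 kcal/mol less 1.2 kcal/mol, which is 23.9 kcal/mol; the calculation in the conductor-like model of acetonitrile gives 24.0 kcal/mol, a distance of 0.1 kcal/mol, inside the margin; without the 1.2 kcal/mol of the rule the gap is 1.1 kcal/mol.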